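Two bonds have to be made in `C/[N+:1]([CH2-:3])=[CH:2]/C.CCCC[C:8]#[CH:4]>>CCCC[C:8]1=[CH:4][CH2:3][N:1](C)[C@@H:2]1C`: C2-C8 and C3-C4. No bond breaks outright. As drawn, C2-N1 drops to a single bond and C8-C4 drops to a double bond. The partners are best read one at a time. In `[CH2-:3]/[N+:1](C)=[CH:2]\C` the atom C3 is a methylene end with a negative formal charge, N1 carries the positive formal charge and a methyl group, and C2 is double-bonded to N1 and bears a hydrogen and a methyl group. In `[CH:4]#[C:8]CCCC` the triple bond runs between C4, the terminal carbon with its hydrogen, and C8, the inner carbon that bears the chain. C3 bonds to C4 and C2 bonds to C8. N1, C2, C8, C4 and C3 then make up one ring, and at the transition state of every member the reacting atoms form a ring of five atoms. In the drawn product `CCCC[C:8]1=[CH:4][CH2:3][N:1](C)[C@@H:2]1C` the formal charges are gone, N1 is a neutral nitrogen with three single bonds, and the ring holds one double bond, C8-C4.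

What differs from member to member? The partner `[CH2-]/[N+](C)=C\C` stays the same in all four, and the change sits in the alkyne. Its four forms are `[CH:4]#[C:8]CCCC`, `[CH:4]#[C:8]CCOC`, `[CH:4]#[C:8]COC(=O)OC` and `[CH:4]#[C:8]COCC`. In each of them C8 bears a methylene, and the varied group hangs on that methylene: propyl, methoxymethyl, methoxycarbonyloxy and ethoxy, in that order. The varied group stands on no reacting atom; one methylene separates it from C8.

How do the four sort as drawn? Ring size gives no grouping, and neither do the atoms that take up the new bonds, as these are the same throughout. The grouping comes from the atom bonded to the methylene on C8. In the methoxycarbonyloxy and ethoxy members that atom is an oxygen, and the methoxycarbonyloxy group also carries a carbonyl. In the methoxymethyl member a second methylene stands between the methylene on C8 and the oxygen. The propyl member holds carbon and hydrogen alone in its chain.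

How high is the climb to the transition state in each member? The energies here share one convention: unless something else is named, an energy here is an electronic energy at ωB97M-V/def2-TZVP on geometries from B3LYP-D3(BJ)/def2-SVP in the gas phase and a barrier is counted from the separated molecules. The calculation places the four in rising order of the barrier in electronic energy above the separated molecules at ωB97M-V/def2-TZVP//B3LYP-D3(BJ)/def2-SVP in the gas phase: the methoxycarbonyloxy member, -2.0 kcal/mol; the ethoxy member, 0.6 kcal/mol; the methoxymethyl member, 2.2 kcal/mol, and the propyl member, 2.7 kcal/mol, about the same. The spread across them comes to a range of 4.7 kcal/mol between the lowest and the highest value of the barrier in electronic energy above the separated molecules at ωB97M-V/def2-TZVP//B3LYP-D3(BJ)/def2-SVP in the gas phase in the series.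

Which other quantity changes from member to member along with these barriers? The whole step comes next, from the separate partners to the ring. Computed, the four stand in rising order of the reaction energy in electronic energy between the separate, relaxed molecules of the two sides at ωB97M-V/def2-TZVP//B3LYP-D3(BJ)/def2-SVP in the gas phase: the methoxycarbonyloxy member, -88.1 kcal/mol; the ethoxy member, -86.2 kcal/mol; the methoxymethyl member, -85.1 kcal/mol, and the propyl member, -84.9 kcal/mol, about the same. Does the reaction energy go along with the barrier here?

Among the four members, in every pair that differs in both, the lower barrier in electronic energy above the separated molecules at ωB97M-V/def2-TZVP//B3LYP-D3(BJ)/def2-SVP in the gas phase goes with the lower reaction energy between the separate, relaxed molecules of the two sides.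

Now the transition states themselves. Where on the path do the four saddle points stand? Bond progress and charges enter from here on, and for them the bond orders are of Wiberg's kind, in the IAO basis and the charges are IAO charges, at B3LYP-D3(BJ)/def2-SVP. As for the position, the transition state is early in all four members.

How long is the forming bond to C8 in each member? Read across the series, the optimised structures give, in rising order of the length of C2-C8 at the transition state: the methoxymethyl member, 2.48 Å, and the propyl member, 2.48 Å, about the same; the ethoxy member, 2.52 Å, and the methoxycarbonyloxy member, 2.54 Å, about the same. And the C2-C8 distance at the transition state: does it go along with the barrier?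

Among the four members, in every pair that differs in both, the lower barrier in electronic energy above the separated molecules at ωB97M-V/def2-TZVP//B3LYP-D3(BJ)/def2-SVP in the gas phase goes with the longer C2-C8 distance at the transition state; in one further pair the barrier differs though that distance does not.

The other new bond is C3-C4, and each member can be read for its two distances side by side. Within the two members with an oxygen on the methylene, C3-C4 at the transition state of the methoxycarbonyloxy member, 2.47 Å, is shorter than C2-C8, 2.54 Å, and C2-C8 at the transition state of the ethoxy member, 2.52 Å, is longer than C3-C4, 2.47 Å. Within the other two, C2-C8 at the transition state of the methoxymethyl member, 2.48 Å, and C3-C4, 2.48 Å, are about the same, and C2-C8 at the transition state of the propyl member, 2.48 Å, and C3-C4, 2.48 Å, are about the same.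

Which of the two new bonds has come further, once each is measured on its own path from start to end? For the two members with an oxygen on the methylene, C3-C4 and C2-C8 are about equally far along at the transition state of the methoxycarbonyloxy member, and at the transition state of the ethoxy member, C3-C4 and C2-C8 are about equally far along. For the remaining pair, C3-C4 and C2-C8 are about equally far along at the transition state of the methoxymethyl member, and at the transition state of the propyl member, C3-C4 and C2-C8 are about equally far along.

What do the two alkyne carbons carry at the saddle point, where the varied group stands one methylene away from the inner one? The inner carbon comes first, member by member. The optimised structures hold C8 with a charge of -0.08 e at the transition state of the propyl member and C8 with a charge of -0.08 e at the transition state of the methoxymethyl member. Beside these stand C8 with a charge of -0.10 e at the transition state of the ethoxy member and C8 with a charge of -0.09 e at the transition state of the methoxycarbonyloxy member. The terminal carbon, the atom that meets the methylene end of the other partner, is read the same way. Here the calculation has C4 with a charge of -0.28 e at the transition state of the propyl member and C4 with a charge of -0.28 e at the transition state of the methoxymethyl member. Its remaining values are C4 with a charge of -0.26 e at the transition state of the ethoxy member and C4 with a charge of -0.24 e at the transition state of the methoxycarbonyloxy member.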